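Bonds to make in `C[CH:5]=[N+:4]=[N-:8].[CH2:7]=[S:6]>>C[C@@H:5]1[N:4]=[N:8][CH2:7][S:6]1`: C5-S6 and N8-C7 are the new ones, and no atom leaves either molecule. C5-N4 drops to a single bond. S6-C7 drops to a single bond. As drawn, from left to right, this step is a 1,3-dipolar cycloaddition of a diazo compound to a thiocarbonyl group. Left side, two molecules. In `C[CH:5]=[N+:4]=[N-:8]` the chain runs C5, N4, N8: C5 carries a methyl group and one hydrogen, N4 has the positive formal charge, and N8, at the end of the chain, has the negative one. In `[CH2:7]=[S:6]` C7 carries two hydrogens, and S6 is terminal, with nothing else on it. Right side, one molecule: `C[C@@H:5]1[N:4]=[N:8][CH2:7][S:6]1`, a neutral five-membered ring running C5, N4, N8, C7, S6. C5 is a stereocentre there, drawn as one enantiomer, and C7 is a methylene group between N8 and S6. Each reaction energy is taken between the separate, relaxed molecules of the two sides; electronic energies in the gas phase are used throughout; only the level of the energy changes: the geometries are those of B3LYP-D3(BJ)/def2-SVP. From B3LYP-D3(BJ)/def2-SVP to B3LYP-D3(BJ)/def2-TZVP this step's reaction energy goes from -38.4 kcal/mol to -36.9 kcal/mol: the reaction energy shifts by +1.5 kcal/mol. Over 71 counted steps of this class, the median shift is +3.5 kcal/mol, with eight of ten between +2.7 kcal/mol and +4.6 kcal/mol; among those counted, this step lies under that span. With a further step of this class in hand, the class's rule gives its reaction energy at B3LYP-D3(BJ)/def2-TZVP as the one at B3LYP-D3(BJ)/def2-SVP plus 3.5 kcal/mol, usually to within 1.1 kcal/mol (how far the span above reaches from its median); that margin is on the change of level alone. This step by the rule: -38.4 kcal/mol plus 3.5 kcal/mol comes to -34.9 kcal/mol, where B3LYP-D3(BJ)/def2-TZVP gives -36.9 kcal/mol; the difference, 2.0 kcal/mol, is outside the margin.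

How often such an estimate holds was counted on some computed cases of the class; for further cases it may hold less often.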